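`C[Se:1]c1ccc(C(F)(F)F)cc1.C[C:6](=[O:7])[O:9][OH:4]`

Start with what sits on the reacting atoms. Se1 carries a methyl group and an aryl ring, and that ring bears a trifluoromethyl group. O4 is the outer oxygen of the peroxide unit: it holds H4 and is joined to O9. O9 is bonded to C6, and C6 carries a methyl group and the carbonyl oxygen O7. The step as drawn is `C[Se:1]c1ccc(C(F)(F)F)cc1.C[C:6](=[O:7])[O:9][OH:4]>>C[Se@:1](c1ccc(C(F)(F)F)cc1)=[O:4].C[C:6]([OH:7])=[O:9]`. The step drawn here, read from left to right, is an oxidation of a selenide to the selenoxide by a peracid. Two bonds form, Se1-O4 and H4-O7, and two break, O4-H4 and O4-O9. At C6, O9-C6 rises to a double bond and C6-O7 drops to a single bond.

From these structures one would expect Se1 to use its lone pairs on O4. The forecaster reasoned that Se1 should push electron density into the weak O4-O9 bond. H4 should then slide over to O7 through one cyclic arrangement, and no intermediate should be stable, so the path should run in one stage. The forecaster expected Se1-O4 to change before H4-O7, with H4 moving once O9 was basic enough to release it, but that reason is mistaken: O4 releases H4, and O7 is the base that accepts it. The trifluoromethyl group should weaken Se1 as a nucleophile and raise the barrier somewhat, while peracids should remain good oxygen donors. The forecaster judged that the transition state would be central.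

Now to the calculation. What follows is electronic energy at B3LYP-D3(BJ)/def2-SVP in the gas phase wherever nothing else is named, with each barrier counted from the complex of the two partners. Bond orders are Wiberg bond orders in the IAO basis.

Where does the transition state lie? The transition state lies at 37% of the stretch of the path in which the bonds change. The atoms to watch at this point are Se1, O4 and O9: 37% into the stretch of the path in which the bonds change, the electronic energy at B3LYP-D3(BJ)/def2-SVP in the gas phase stands at 15.3 kcal/mol above the complex of the two partners; Se1-O4 is 2.28 Å long (bond order 0.42), H4-O7 is 1.69 Å long (0.13), O4-H4 is 1.00 Å long (0.73), O4-O9 is 1.80 Å long (0.54). The height of this saddle point comes out as a 22.7 kcal/mol barrier in electronic energy above the complex of the two partners at ωB97M-V/def2-TZVP//B3LYP-D3(BJ)/def2-SVP in the gas phase. In the calculation the same climb also comes to a 15.3 kcal/mol barrier in electronic energy above the complex of the two partners at B3LYP-D3(BJ)/def2-SVP in the gas phase. The blind forecast of 13.0 kcal/mol for the barrier in electronic energy above the complex of the two partners at B3LYP-D3(BJ)/def2-SVP in the gas phase came out 2.3 kcal/mol too low. On the position of this saddle point, the blind forecast that the transition state would be central does not hold: judged by how far the bond changes have come at the transition state, 24% on average (under 40% early, over 60% late), the transition state is early; the per cent of the stretch says where it lies on the way, which is another measure.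

Do the bonds change together or one after the other? The blind forecast that Se1-O4 would change before H4-O7 along the path holds: along the path Se1-O4 changes before H4-O7. Se1-O4 reaches half of its change at 52% of the stretch of the path in which the bonds change, while H4-O7 reaches half of its change at 88% of that stretch. Along the path H4-O7 and O4-H4 change together. As to the overall shape, the blind forecast that the path would run in one stage holds: along the path the bonds change in one stage.

H4 is the atom to watch at the next point: 100% into the stretch of the path in which the bonds change, the electronic energy at B3LYP-D3(BJ)/def2-SVP in the gas phase stands at 10.8 kcal/mol below the complex of the two partners; Se1-O4 is 1.78 Å long (bond order 1.07), H4-O7 is 1.02 Å long (0.66), O4-H4 is 1.54 Å long (0.20), O4-O9 is 2.34 Å long (0.03).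

At 100% of that stretch the path is not yet at its end: the energy there lies 19.1 kcal/mol above the minimum at the product end of the path. The calculation gives a reaction energy of -29.9 kcal/mol in electronic energy between the minima at the two ends of the path at B3LYP-D3(BJ)/def2-SVP in the gas phase.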